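Here is the step, and you start with the groups on and next to its reacting atoms: `[CH:2]#[N+:4][NH-:1].N#CC1=CC(=O)[CH:7]=[CH:6]C1=O>>N#CC1=CC(=O)[C@@H:7]2[CH:2]=[N:4][NH:1][C@@H:6]2C1=O`. The step drawn here, read from left to right, is a 1,3-dipolar cycloaddition of a nitrile imine to an alkene.

What is the small molecule on the left? It is a chain of three heavy atoms. C2 carries one hydrogen and a triple bond to N4, N4 bears the positive charge, and N1 bears the negative charge and one hydrogen. And its partner? That is a benzoquinone, a six-membered ring with two carbonyl groups and two ring double bonds, and a cyano group sits on one of those double bonds. The double bond that reacts is the other one, C7-C6. Each of its two carbons carries one hydrogen and stands next to a carbonyl carbon.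

What do you find on the right? There is one molecule now. Which bonds are new? C2-C7 forms, and N1-C6 forms. Which bonds are lost? As drawn, no pair of bonded atoms comes apart. C7-C6 drops to a single bond, and C2-N4 drops to a double bond. N4 and N1 carry no formal charge on this side. The new ring has five atoms, C7, C2, N4, N1 and C6, and it shares C6 and C7 with the six-membered ring. Both of these carbons are drawn as stereocentres.

Both reaction energies are taken between the separate, relaxed molecules of the two sides, the reactant side's energy being taken off the product side's; geometries, harmonic frequencies and energies are all computed at B3LYP-D3(BJ)/def2-SVP in the gas phase; throughout this class two molecules become one; 298.15 K, every species an ideal gas at 1 atm. A correction of +18.1 kcal/mol leads from this step's reaction energy of -57.2 kcal/mol in electronic energy to -39.1 kcal/mol in free energy. The entropy term alone comes to +14.0 kcal/mol: the product is one molecule where two moved and turned freely, and that motion is now vibration; the remaining +4.1 kcal/mol of the correction comes from zero-point energy and thermal enthalpy. Across all classes, over 22,021 computed steps in which two molecules become one (none larger than 28 non-hydrogen atoms), the corrections have their median at +18.1 kcal/mol; +16.1 kcal/mol to +19.7 kcal/mol holds four in five; without a class to go by, the estimate is the electronic reaction energy plus 18.1 kcal/mol, give or take 2.0 kcal/mol. That margin comes from the classes counted, most of them cycloadditions, and does not hold for every class: many steps that join two molecules add only about 15 kcal/mol. In this one class 324 steps are counted: median correction +19.0 kcal/mol, four fifths of them between +18.1 kcal/mol and +20.4 kcal/mol; the step told here stands at the lower end of that range. For a further step of the class: add 19.0 kcal/mol to its electronic reaction energy to obtain the one in free energy; margin 1.4 kcal/mol, as far as that range reaches from the median; a margin here is on the correction alone, not on the reaction energy's own accuracy. On this step the rule by the count of molecules gives -39.1 kcal/mol, which is the computed value to the tenth. The class's rule on this step: -57.2 kcal/mol plus 19.0 kcal/mol gives -38.2 kcal/mol, 0.9 kcal/mol from the computed -39.1 kcal/mol, inside the class's margin of 1.4 kcal/mol; of the two the rule by the count of molecules lands nearer.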